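`C[C:5](=[CH2:7])[CH-:9][N+:8](c1ccc([N+](=O)[O-])cc1)=[CH2:4]`

C4-C7, C5-C7, N8-C4 and C9-C5 are the bonds to follow in `C[C:5](=[CH2:7])[CH-:9][N+:8](c1ccc([N+](=O)[O-])cc1)=[CH2:4]>>C[C:5]1=[CH:9][N:8](c2ccc([N+](=O)[O-])cc2)[CH2:4][CH2:7]1`. The step drawn here, read from left to right, is a 1,5-electrocyclisation of a C-vinyl azomethine ylide.

The reactant is an open chain of five heavy atoms, C4, N8, C9, C5 and C7, and it is neutral overall. N8 bears a formal positive charge and C9 a formal negative charge. N8 is doubly bonded to C4, a methylene end, and carries a nitrophenyl ring whose nitro group stands para to the nitrogen. C9 carries one hydrogen and is singly bonded to both N8 and C5. C5 bears a methyl group and is doubly bonded to C7, a second methylene end. The two methylene ends are unconnected in this molecule.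

The product is a neutral molecule built on a five-membered ring of one nitrogen and four carbons, with one carbon-carbon double bond in the ring. The new bond on the product side is C4-C7, which joins the two methylene ends and closes that ring. N8-C4 drops to a single bond. C5-C7 drops to a single bond. C9-C5 rises to a double bond, and C9 is now a vinylic carbon with its one hydrogen. The formal charges on N8 and C9 are gone as well.

All energies are electronic energies in the gas phase; a reaction energy is the difference between the reactant and the product, each at its lowest located minimum; the geometries come from B3LYP-D3(BJ)/def2-SVP and stay the same at both levels. At B3LYP-D3(BJ)/def2-SVP this step's reaction energy is -50.9 kcal/mol; at B3LYP-D3(BJ)/def2-TZVP it is -47.4 kcal/mol; that is a shift of +3.5 kcal/mol. Among the 124 steps counted for this class, shifts run from +2.3 kcal/mol to +3.9 kcal/mol in eight cases of ten, with a median of +2.9 kcal/mol; among those counted, this step lies inside that span. For a further step of this class, the reaction energy at B3LYP-D3(BJ)/def2-TZVP is estimated as the one at B3LYP-D3(BJ)/def2-SVP plus 2.9 kcal/mol, allowing 1.0 kcal/mol, as far as that span reaches from the median; what the margin covers is the shift's spread among the counted steps, not the error of either level. On this step: -50.9 kcal/mol plus 2.9 kcal/mol gives -48.0 kcal/mol; the calculation at B3LYP-D3(BJ)/def2-TZVP has -47.4 kcal/mol, 0.6 kcal/mol away, inside the margin.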